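Take the bonds you have to make and break in `Cl[B-:7](Cl)([CH2:8][CH:5]=[CH2:1])[N+:3](C1CC1)=[CH2:9]>>Cl[B:7](Cl)[N:3](C1CC1)[CH2:9][CH2:1][CH:5]=[CH2:8]`: C1-C9 has to form, and C8-B7 has to break. The step drawn here, read from left to right, is a transfer of the allyl group from boron to the imine carbon within the adduct of an allylborane with an imine, over a ring of six, giving an aminoborane. What are you looking at on the left? Boron B7 carries two chlorines and a formal negative charge. It also carries the allyl group through the methylene carbon C8, and that group runs on to C5 and the terminal carbon C1, with a double bond between C5 and C1. B7 is joined to N3, which has a formal positive charge, a cyclopropyl group and a double bond to the methylene carbon C9. What happens to those double bonds? In the same step, N3-C9 drops to a single bond, C1-C5 drops to a single bond, and C5-C8 rises to a double bond. At the saddle point, the six atoms C1, C5, C8, B7, N3 and C9 form a ring, and its shape is a chair. What is new on the right? The molecule has no formal charges: B7 bears two chlorines and N3, while N3 bears the cyclopropyl group and a four-carbon chain, C9, C1, C5, C8, with a terminal double bond. Both barriers count from the reactant at its lowest located minimum, at B3LYP-D3(BJ)/def2-SVP, with geometries and harmonic frequencies of that level, as an ideal gas at 298.15 K and 1 atm; in this class one molecule passes through the saddle point. Three terms lead from the electronic barrier to the free energy of activation: zero-point energy, thermal enthalpy, and minus the temperature times the entropy, each as a change. The electronic barrier of this step, 7.7 kcal/mol, becomes 9.1 kcal/mol in free energy: the correction amounts to +1.4 kcal/mol. By itself the entropy term is +1.8 kcal/mol: on one molecule's way to the saddle point, translation and nearly all rotation stay as they were. Among 192 steps of this class the correction runs from +1.0 kcal/mol to +2.4 kcal/mol in four cases of five, with +1.6 kcal/mol as its median; the step told here lies inside that range. A margin of 0.8 kcal/mol around the electronic barrier plus 1.6 kcal/mol took in at least four in five of these steps: keep it for a further step. Applied here the rule yields 9.3 kcal/mol, the calculation 9.1 kcal/mol; that leaves 0.2 kcal/mol, which is inside the margin.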